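`CS[C:5](=[S:2])[O:8][CH2:4][CH2:1]O[Si](C)(C)C>>CS[C:5]([SH:2])=[O:8].C[Si](C)(C)O[CH:1]=[CH2:4]`

`CS[C:5](=[S:2])[O:8][CH2:4][CH2:1]CC#N>>CS[C:5]([SH:2])=[O:8].N#CC[CH:1]=[CH2:4]`

The two reactions drawn here belong to one class: read from left to right, each is a Chugaev elimination.

The single change between the two structures is the group on C1: a trimethylsiloxy group, bound through its oxygen, in the trimethylsiloxy member, and a cyanomethyl group, bound through its methylene carbon, in the cyanomethyl member. The rest of the drawing is shared, and one description covers both. Each reactant is a xanthate ester: C5 carries a methylthio group, the thione sulfur S2 and the oxygen O8; O8 is bonded to C4, C4 to C1, and C1 bears H1. H1-S2 forms, H1-C1 breaks and C4-O8 breaks. In the same step, C1-C4 rises to a double bond, O8-C5 rises to a double bond and C5-S2 drops to a single bond. At the transition state, H1, S2, C5, O8, C4 and C1 make up a ring of six atoms. The changed group sits directly on a reacting atom, C1, which loses H1; the group stays outside the ring, and none of its own bonds change. Both members give the same fragment, where C5 holds the carbonyl oxygen O8, the thiol sulfur S2 bearing the former H1 and the methylthio group. The second product is an alkene: its double bond joins C1 and C4, and C1 keeps the member's group.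

No structure is optimised anew in the solvent model: the geometries are the gas-phase ones; either member's barrier starts from the reactant at its lowest located minimum; the numbers compared are electronic energies at B3LYP-D3(BJ)/def2-SVP; at 1.0 kcal/mol or less a gap counts as too close to call.

The barriers in the gas phase are 39.8 kcal/mol for the trimethylsiloxy member and 41.0 kcal/mol for the cyanomethyl member; between the two lies a gap of 1.2 kcal/mol, the trimethylsiloxy member being the lower.

In a conductor-like polarizable continuum model of toluene one finds a barrier of 39.1 kcal/mol for the trimethylsiloxy member and of 40.4 kcal/mol for the cyanomethyl member; between the two lies a gap of 1.3 kcal/mol, the trimethylsiloxy member being the lower.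

Set against the gas phase, the conductor-like model of toluene moves the trimethylsiloxy member's barrier by -0.7 kcal/mol and the cyanomethyl member's by -0.6 kcal/mol; taken as the cyanomethyl member's barrier less the trimethylsiloxy member's, the gap is +1.2 kcal/mol in the gas phase and +1.3 kcal/mol in the conductor-like model of toluene, a move of 0.1 kcal/mol.

With 75 pairs of 92 reactions of this class counted, the median size of a barrier's move is 0.8 kcal/mol, that of a gap's move 0.3 kcal/mol; 0.6 kcal/mol or less holds for eight of ten gaps; of the 56 pairs whose gap is called in the gas phase, the order is kept in the conductor-like model of toluene by 51, turned round by none and too close to call for 5; the count holds this pair too.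

With a further pair of the class in view, take the gap in the gas phase as the estimate of the gap in the conductor-like model of toluene, usually to within 0.6 kcal/mol; against a gap's 0.3 kcal/mol, a barrier's own median move is 0.8 kcal/mol: twice as much or more; what is counted is how the change of medium carries through a pair, not the error of the continuum model.

The gap of this pair moves by 0.1 kcal/mol, which lies within the 0.6 kcal/mol of eight in ten; the order of the two holds, with the trimethylsiloxy member the lower in the gas phase as in the conductor-like model of toluene.

How often such an estimate holds was counted on some computed cases of the class; for further cases it may hold less often.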